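On the left of `FC(F)(F)[C:1]1=[C:4](c2ccccc2Cl)[CH2:8][N:3]=[N:7][CH2:6]1>>FC(F)(F)[C:1]([C:4](c1ccccc1Cl)=[CH2:8])=[CH2:6].[N:3]#[N:7]`, a trifluoromethyl group sits on C1 and a chlorophenyl group sits on C4, with its chlorine on the ring carbon beside the point of attachment. The step drawn here, read from left to right, is a retro-Diels-Alder loss of dinitrogen from a 3,6-dihydropyridazine to a diene.

What does the ring look like as drawn? The ring of the reactant has six atoms, in the order C1, C4, C8, N3, N7, C6. C1 and C4 are joined by a double bond, and N3 and N7 by another. C8 and C6 are methylene groups with two hydrogens each, and neither nitrogen bears a substituent.

What stands beside each carbon-nitrogen bond of the ring? C8 is bonded to N3 and to C4, the carbon with the chlorophenyl group. C6 is bonded to N7 and to C1, the carbon with the trifluoromethyl group. The two methylene groups are alike in themselves, and their neighbours in the ring differ.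

Which bonds break? C8-N3 breaks and C6-N7 breaks. Both are single bonds as drawn, and they are the two bonds that tie the pair of nitrogens to the carbon skeleton. The step joins no two atoms that were unbonded in the reactant.

What becomes of the other bonds among the reacting atoms? N7-N3, a double bond as drawn, rises to a triple bond, and the two nitrogens leave as dinitrogen. C8-C4 rises to a double bond, and C1-C6 rises to a double bond. C4-C1 drops to a single bond.

What is left on the carbon side? An open chain of four carbons remains, running C8, C4, C1, C6, with a double bond at each end and a methylene group at each terminus. The trifluoromethyl group stays on C1 and the chlorophenyl group stays on C4, and the bonds that hold them to the chain are absent from the list of bonds that change. The two substituents now sit on the two inner carbons of the diene, side by side.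

Counted from the minimum at the reactant end of the path, the energies are electronic, at B3LYP-D3(BJ)/def2-SVP in the gas phase; how far a bond has come is measured by the share made of its change in Wiberg bond order from end to end of the path. 10.5 kcal/mol is the barrier, -30.9 kcal/mol the reaction energy. The saddle point in numbers: C8-N3 1.83 Å (bond order 0.57) and C6-N7 1.85 Å (bond order 0.56). The 274 steps of its class, computed alike, have a median of 38% for how far the two breaking bonds have come at the saddle point, and eight of ten lie between 35% and 41%; here it is 40% on the mean: this step lies at the upper edge of that span, within a point of its end. Of these steps the half with a reaction energy of -31.5 kcal/mol or under has its saddle points at a median of 38%, the other half at 39%: within a point of each other: in this class the two halves do not part; this step is of the less downhill half. Its class beside two others computed alike, in the order of their median reaction energies; each gives that median and the median of how far the bonds have come at the saddle points: this step's class, 274 steps: -31.5 kcal/mol, 38%; a propargyl Claisen-type [3,3]-sigmatropic rearrangement to an allene, 120 steps: -24.9 kcal/mol, 38%; a 1,5-electrocyclisation of a vinyldiazo compound to a 3H-pyrazole, 58 steps: -2.4 kcal/mol, 41%. Eight of ten or more of the steps of this step's class keep within 3 points of its median; allow for as much on a next step of the class. B3LYP-D3(BJ)/def2-SVP puts this step's reaction energy too high: on the same geometries ωB97M-V/def2-TZVP gives -36.3 kcal/mol. At ωB97M-V/def2-TZVP the median reaction energy for this step's class would be about -36 kcal/mol in place of -31.5 kcal/mol. At ωB97M-V/def2-TZVP the median reaction energy for the 1,5-electrocyclisation of a vinyldiazo compound to a 3H-pyrazole would be about -9 kcal/mol in place of -2.4 kcal/mol.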